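In `N[C:1](N)=[N:6]O` the central carbon C1 carries two amino groups and a double bond to N6, and N6 carries a hydroxyl group. In `C[O:4][CH:7](C)C` the oxygen O4 stands between a methyl group and C7, and C7 holds one hydrogen and two methyl groups. No atom carries a formal charge on either side. The reaction as drawn is `N[C:1](N)=[N:6]O.C[O:4][CH:7](C)C>>C[O:4][C:1](N)(N)[N:6](O)[CH:7](C)C`. Reading the two sides against each other gives the list of changes. Two bonds form, C7-N6 and O4-C1. One bond breaks, C7-O4. C1-N6 drops to a single bond. In `C[O:4][C:1](N)(N)[N:6](O)[CH:7](C)C` the carbon C1 has four single bonds, to O4, to N6 and to the two amino nitrogens, while N6 has three single bonds, to C1, to C7 and to the hydroxyl oxygen. The two amino groups, the hydroxyl group and the methyl group on O4 stay where they are, and C7 keeps its hydrogen and its two methyl groups. The atoms C1, N6, C7 and O4 make up a ring of four atoms at the transition state, and every bond on the list lies in that ring.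

What follows is electronic energy at B3LYP-D3(BJ)/def2-SVP in the gas phase wherever nothing else is named, with each barrier counted from the complex of the two partners. Throughout, the bond orders are of Wiberg's kind, in the IAO basis and the charges are IAO charges.

Where on the path does the transition state lie? The transition state comes at 42% of the stretch of the path in which the bonds change. How high does that saddle point stand? The climb comes out as a barrier of 85.2 kcal/mol in electronic energy above the complex of the two partners at B3LYP-D3(BJ)/def2-SVP in the gas phase. For the same geometry, the figure is a barrier of 89.7 kcal/mol in electronic energy above the complex of the two partners at ωB97M-V/def2-TZVP//B3LYP-D3(BJ)/def2-SVP in the gas phase.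

How far have the forming and breaking bonds come at the saddle point? The three forming and breaking bonds have made 56% of their change in bond order at the transition state, on average: by that measure (under 40% early, over 60% late) it is central; where it lies on the way, in per cent of the stretch, is another measure. Which of the two new bonds has come further there? O4-C1 is further along than C7-N6 at the transition state. In the calculation, the path has a single stage.

Do the bonds change together or one after the other? Along the path C7-N6 lags behind O4-C1. In terms of position, O4-C1 reaches half of its change at 33% of the stretch of the path in which the bonds change, C7-O4 reaches half of its change at 34% of that stretch, and C7-N6 reaches half of its change at 55% of that stretch.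

The next atoms to look at are C7 and N6, along with O4 and C1. 52% into the stretch of the path in which the bonds change, the electronic energy at B3LYP-D3(BJ)/def2-SVP in the gas phase stands at 83.1 kcal/mol above the complex of the two partners; C7-N6 is 2.47 Å long (bond order 0.45), O4-C1 is 1.51 Å long (0.76), C7-O4 is 2.17 Å long (0.18). Attention stays on the same atoms, C7 and N6 above all. 99% into that stretch the energy stands at 40.3 kcal/mol; C7-N6 is 1.77 Å long (bond order 0.84), O4-C1 is 1.42 Å long (0.89), C7-O4 is 2.40 Å long (0.03). At 99% of that stretch the path is not yet at its end: the energy there lies 30.9 kcal/mol above the minimum at the product end of the path. The calculation gives a reaction energy of 9.4 kcal/mol in electronic energy between the minima at the two ends of the path at B3LYP-D3(BJ)/def2-SVP in the gas phase.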